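Begin at the reactant end of the path, before any bond has started to change, and look with me at the molecule you hold: `CC(C)(C)c1cccc(-c2nsc(=O)o2)c1`. Now write the whole step out, with labels on the atoms that take part: `CC(C)(C)c1cccc(-[c:2]2[n:3][s:9][c:5](=O)[o:7]2)c1>>CC(C)(C)c1cccc([C:2]#[N+:3][S-:9])c1.O=[C:5]=[O:7]`. The step drawn here, read from left to right, is a loss of carbon dioxide from a 1,3,4-oxathiazol-2-one to a nitrile sulfide.

What do you have on the left? Walk round the ring with me: C2 is joined to N3, N3 to S9, S9 to C5, C5 to O7, and O7 back to C2. You have counted a five-membered ring, with two carbons, one nitrogen, one sulfur and one oxygen in it.

What does each of those atoms carry? C2 bears the aryl group, a benzene ring attached directly to it. That benzene ring has a tert-butyl group in the meta position relative to C2. C5 bears a carbonyl oxygen, the one ring atom with a partner outside the ring besides C2. N3, S9 and O7 have nothing on them beyond their two ring neighbours, and the ring holds no hydrogen at all.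

Which bonds have to go? Compare the two sides and you find two breaks: C2-O7 breaks, and S9-C5 breaks. No new link between a fresh pair of atoms appears anywhere in this step. One molecule simply comes apart into two.

What leaves? C5 keeps O7 and keeps its carbonyl oxygen, and those three atoms depart as carbon dioxide, `O=[C:5]=[O:7]`. In that small molecule, C5-O7 rises to a double bond.

What stays behind? The aryl group stays on C2, C2 stays joined to N3, and N3 stays joined to S9. You are left with an open chain, `CC(C)(C)c1cccc([C:2]#[N+:3][S-:9])c1`. There C2-N3 is drawn as a triple bond, with a formal positive charge on N3 and a formal negative charge on S9.

So you have one ring, two breaking bonds and two fragments. How far have C2-O7 and S9-C5 come when the path reaches its saddle point, and where does this step stand among its own kind?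

A bond's progress is the share made of its change in Wiberg bond order from end to end of the path; the energies, electronic, in the gas phase, at B3LYP-D3(BJ)/def2-SVP, count from the minimum at the reactant end of the path. 33.3 kcal/mol is the barrier, +8.1 kcal/mol the reaction energy. The saddle point has C2-O7 at 2.06 Å (bond order 0.27) and S9-C5 at 2.18 Å (bond order 0.53). 62%: so far, on the mean, the two breaking bonds have come at the saddle point; over 44 steps of the class, computed alike, the median is 62%, and the middle eight tenths run from 61% to 63%: this step lies at that median. Up to a reaction energy of +8.6 kcal/mol, their median, these steps make up the less uphill half, with saddle points at a median of 62%; the other half at 62%: within a point of each other: in this class the two halves do not part; this step is of the less uphill half. Beside two other classes computed alike, from the most downhill on, each with its median reaction energy and the median of how far the bonds have come at its saddle points: 145 steps of the kind a 1,3-dipolar cycloaddition of an azide to an alkyne: -66.6 kcal/mol, 22%; 45 steps of the kind a 1,3-dipolar cycloaddition of an azimine to an alkene: -26.9 kcal/mol, 39%; this step's own class, 44 steps: +8.6 kcal/mol, 62%. Of every 100 steps of this step's class 100 have the bond in C2-O7's place further along at the saddle point, 0 the one in S9-C5's place, and in 0 the two are level or no call can be made; in this step C2-O7 is the further along. On a next step of this step's class allow for one point to either side of the class's median: eight of ten or more of its steps lie within that. On the same geometries the more reliable ωB97M-V/def2-TZVP gives this step a barrier of 40.8 kcal/mol. ωB97M-V/def2-TZVP also gives this step a reaction energy of +16.9 kcal/mol, though it may overshoot there. At ωB97M-V/def2-TZVP the median reaction energy for this step's class would be about +18 kcal/mol in place of +8.6 kcal/mol.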